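`COC/[N:7]=[C:3](\C)[O:5][c:8]1ccccc1`

C8-N7 and C8-O5 are the two bonds at stake in `COC/[N:7]=[C:3](\C)[O:5][c:8]1ccccc1>>COC[N:7]([C:3](C)=[O:5])[c:8]1ccccc1`. As drawn, from left to right, this step is a Chapman rearrangement. C8-N7 forms and C8-O5 breaks in the same step. The reactant is an aryl imidate. C8 is the substituted carbon of its phenyl ring, a six-membered ring of carbon atoms, and it is joined to O5. O5 is joined on its other side to C3, which carries a methyl group and stands in a double bond to N7. N7 carries a methoxymethyl group through the methylene carbon and has no bond to the ring. The product is an amide, in which N7 bears three carbon substituents: that methylene carbon, C3 and C8. C3-N7 drops to a single bond, and O5-C3 rises to a double bond. O5 is the carbonyl oxygen of an acetyl group on N7. O5 and N7 are both bonded to C3 on each side of the arrow, and C8 is the atom that changes its partner. The barriers told here are electronic energies, all at B3LYP-D3(BJ)/def2-SVP; every structure stays as optimised in the gas phase; a solvent model changes the energy alone; each barrier stands above the reactant at its lowest located minimum. The barrier of this step is 40.1 kcal/mol in the gas phase, 39.1 kcal/mol in a conductor-like polarizable continuum model of acetonitrile; the shift with the change of medium is -1.0 kcal/mol. Looking at all 151 counted steps of this class, this change of medium moves the barrier by -2.1 kcal/mol in the median; -3.5 kcal/mol to -1.1 kcal/mol covers eight of ten steps; this step, itself counted, lies above that span. When a further step of the class is taken up, the estimate of the barrier in the conductor-like model of acetonitrile is the value in the gas phase less 2.1 kcal/mol; the margin that goes with the estimate is 1.4 kcal/mol (so far does the span reach from its median); that margin is on the change of medium alone; at 1.4 kcal/mol the margin is over half of the median's 2.1 kcal/mol: the rule says which way the barrier shifts rather than how far. Worked through for this step, 40.1 kcal/mol less 2.1 kcal/mol equals 38.0 kcal/mol, and the calculation in the conductor-like model of acetonitrile has 39.1 kcal/mol, and that leaves 1.1 kcal/mol, inside the margin; without the 2.1 kcal/mol of the rule the gap is 1.0 kcal/mol, the smaller of the two: here the 2.1 kcal/mol takes the estimate further off; the margin goes by the span's longer side, so a step past the end that lies nearer the median may still be inside it.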